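Bonds to make and break, labels on, in `COC(=O)c1ccc(-[n:8]2[n:1][n:6][c:2](C)[n:3]2)cc1>>COC(=O)c1ccc([N-:8][N+:3]#[C:2]C)cc1.[N:1]#[N:6]`. As drawn, from left to right, this step is a loss of dinitrogen from a 2,5-disubstituted tetrazole to a nitrile imine.

The reactant is a single molecule, with no formal charges as drawn. Its core is a five-membered ring of four nitrogens and one carbon; going round, the atoms are N8, N1, N6, C2, N3 and back to N8. N8 carries a benzene ring, and that benzene ring has a methyl ester group para to N8. C2 carries a methyl group. N1, N6 and N3 carry no substituent at all. The reacting atoms are therefore the five ring atoms, and the ester group stays as drawn on both sides of the arrow.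

Nothing forms here in the drawn sense: there is no new connection between atoms that were apart. Two bonds break, C2-N6 and N8-N1. These are the two ring bonds that flank the pair N1 and N6, so breaking them opens the ring and releases that pair as a separate molecule. N1-N6, a ring bond in the reactant, is the triple bond of dinitrogen in the product. C2-N3, also a ring bond in the reactant, is drawn as a triple bond in the organic product. That product is an open chain of N8, N3 and C2: N8 bears the aryl group and a formal negative charge, N3 bears a formal positive charge, and C2 bears the methyl group.

Gas phase, electronic energies, barriers from the reactant at its lowest located minimum; the geometries come from B3LYP-D3(BJ)/def2-SVP. This step's barrier reads 37.8 kcal/mol at B3LYP-D3(BJ)/def2-SVP and 34.5 kcal/mol at B3LYP-D3(BJ)/def2-TZVP, a move by -3.3 kcal/mol. Among the 171 steps of its class computed alike the median move is -3.5 kcal/mol; between -3.8 kcal/mol and -3.1 kcal/mol lie eight of ten: this step lies inside that span. What to allow for on a next step of this class computed alike: 0.4 kcal/mol around the barrier at B3LYP-D3(BJ)/def2-SVP with the class's median added, as in eight of ten or more of these steps. This step's own sum, 34.3 kcal/mol, misses its barrier at B3LYP-D3(BJ)/def2-TZVP by 0.2 kcal/mol: within the allowance; taken as it is, the barrier at B3LYP-D3(BJ)/def2-SVP misses that at B3LYP-D3(BJ)/def2-TZVP by 3.3 kcal/mol; this step is itself among the 171 steps counted.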